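Groups first, as drawn in `CC1(O)C[CH:5](C)[C:6]1(C)[NH2:7]>>[H]/[N:7]=[C:6](\C)C(C)(O)C[CH2:5]C`: C6 carries a methyl group and an amino group, N7, with H7 as one of its two hydrogens, and its ring neighbour C5 carries a methyl group and one hydrogen. A carbon-hydrogen bond forms, a carbon-carbon bond breaks, a hydrogen-nitrogen bond breaks and a carbon-nitrogen single bond becomes a double bond: this step and the other members of its class, steps that start from one molecule, taken from two public data sets and computed anew, share this pattern of bonds. The class takes in which changing bonds share an atom and leaves out all else in a structure; in size the members go up to 9 non-hydrogen atoms. Now the molecule itself. The reactant is a four-membered carbon ring with no formal charge anywhere. Walking round from C6: C5, then a methylene carbon, then a carbon with a methyl group and a hydroxyl group, and that carbon is bonded to C6 again. H7 ends up on C5: C5-H7 forms, N7-H7 breaks. C5-C6 breaks, and that opens the ring. C6-N7 rises to a double bond. At the saddle point, C5, C6, N7 and H7 make up a ring of four atoms. New in the product `[H]/[N:7]=[C:6](\C)C(C)(O)C[CH2:5]C`: an open chain with a carbon-nitrogen double bond, N7 bearing one hydrogen and C6 bearing its methyl group and the hydroxyl carbon. C5 is now a methylene carbon, with the former H7 as its second hydrogen, inside a propyl group on the hydroxyl carbon. In this class one molecule passes through the saddle point; level, geometries and harmonic frequencies: B3LYP-D3(BJ)/def2-SVP, gas phase; both barriers count from the minimum at the reactant end of the path. At absolute zero the vibrations still hold energy, the zero-point energy; its change up to the saddle point corrects the electronic barrier. The electronic barrier of this step, 82.9 kcal/mol, becomes 78.2 kcal/mol with zero-point energy: the correction amounts to -4.7 kcal/mol. Among 163 steps of this class the correction runs from -6.6 kcal/mol to -3.5 kcal/mol in four cases of five, with -5.1 kcal/mol as its median; the step told here lies inside that range. With only the electronic barrier of a further step in hand: take off 5.1 kcal/mol, keep 1.6 kcal/mol as margin; at least four of five counted steps lay inside. Here: 82.9 kcal/mol less 5.1 kcal/mol leaves 77.8 kcal/mol, against 78.2 kcal/mol computed: 0.4 kcal/mol apart, inside the margin.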